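Student: How high is the barrier for `C1CC1[B:2](C1CC1)[C@H:8]1[CH:1]=[CH:3][CH:9]=[CH:7]1>>C1CC1[B:2](C1CC1)[C@H:1]1[CH:3]=[CH:9][CH:7]=[CH:8]1`, and how much does that number depend on the level of theory?

Tutor: Start with the bonds. B2-C1 forms and B2-C8 breaks. Read the left side of the drawing: boron B2 carries two cyclopropyl groups and is bonded to C8, a carbon of a five-membered ring. C1 is the ring neighbour of C8, bonded to it directly. On the right side the same boron stands on C1, and the ring is still five-membered, with the same atoms in it. The double bonds of the ring change places as well. As drawn, C1-C3 drops to a single bond and C9-C7 drops to a single bond, while C3-C9 rises to a double bond and C8-C7 rises to a double bond.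

As drawn, from left to right, this step is a [1,5]-sigmatropic shift of a boryl group around a cyclopentadiene ring. The molecules on the two sides of this step are the same, though atoms have changed places: the step is degenerate.

Two questions are open now. How high is the saddle point between these two structures? And what does that barrier come to when the energy is taken again at other levels?

One point of method comes first. The saddle point and the minima on both sides were optimised at B3LYP-D3(BJ)/def2-SVP, and that is the geometry's own level. Every other level below is a single point on those same structures, with no atom moved.

What follows is electronic energy at B3LYP-D3(BJ)/def2-SVP in the gas phase wherever nothing else is named, with each barrier counted from the reactant at its lowest located minimum. Begin with the level that found the geometry. The calculation puts the step at a barrier of 7.3 kcal/mol in electronic energy above the reactant at its lowest located minimum at B3LYP-D3(BJ)/def2-SVP in the gas phase. Between the two sides it finds a 0.0 kcal/mol reaction energy in electronic energy between the separate, relaxed molecules of the two sides at B3LYP-D3(BJ)/def2-SVP in the gas phase.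

Now keep the basis set and leave the dispersion term off. What comes out for the same structures? The step stands at a barrier of 7.8 kcal/mol in electronic energy above the reactant at its lowest located minimum at B3LYP/def2-SVP//B3LYP-D3(BJ)/def2-SVP in the gas phase. The same single points yield a 0.0 kcal/mol reaction energy in electronic energy between the separate, relaxed molecules of the two sides at B3LYP/def2-SVP//B3LYP-D3(BJ)/def2-SVP in the gas phase. At B3LYP-D3(BJ)/def2-SVP, in electronic energy, the D3(BJ) dispersion term moves the barrier, counted from the reactant at its lowest located minimum, by 0.5 kcal/mol, which counts as about the same.

Next comes a change of basis set alone. What does that give? The single point on the saddle point and its minima returns a barrier of 8.0 kcal/mol in electronic energy above the reactant at its lowest located minimum at B3LYP-D3(BJ)/6-31G(d)//B3LYP-D3(BJ)/def2-SVP in the gas phase. For the two sides it returns a 0.0 kcal/mol reaction energy in electronic energy between the separate, relaxed molecules of the two sides at B3LYP-D3(BJ)/6-31G(d)//B3LYP-D3(BJ)/def2-SVP in the gas phase. In electronic energy in the gas phase, the change from B3LYP-D3(BJ)/def2-SVP to B3LYP-D3(BJ)/6-31G(d)//B3LYP-D3(BJ)/def2-SVP moves the barrier, counted from the reactant at its lowest located minimum, by 0.7 kcal/mol, which counts as about the same.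

Last, both parts of the level change. What does the step come to then? Here the step carries a barrier of 6.5 kcal/mol in electronic energy above the reactant at its lowest located minimum at M06-2X/6-311+G(d,p)//B3LYP-D3(BJ)/def2-SVP in the gas phase. The two sides show a 0.0 kcal/mol reaction energy in electronic energy between the separate, relaxed molecules of the two sides at M06-2X/6-311+G(d,p)//B3LYP-D3(BJ)/def2-SVP in the gas phase. In electronic energy in the gas phase, the change from B3LYP-D3(BJ)/def2-SVP to M06-2X/6-311+G(d,p)//B3LYP-D3(BJ)/def2-SVP moves the barrier, counted from the reactant at its lowest located minimum, by 0.8 kcal/mol, which counts as about the same.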